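Which bonds have to be made and broken in `C[C:2](C)=[S+:6][O-:5].C[Si](C)(C)[C:1]#[CH:3]>>C[Si](C)(C)[C:1]1=[CH:3][C:2](C)(C)[S:6][O:5]1`, and what stands on each side of the arrow?

The step drawn here, read from left to right, is a 1,3-dipolar cycloaddition of a sulfine (a thiocarbonyl oxide) to an alkyne.

Two bonds have to be made, C2-C3 and O5-C1. No bond is lost outright; what changes instead is the order of two multiple bonds. C2-S6, a double bond in the sulfine, drops to a single bond. C1-C3, a triple bond in the alkyne, is a double bond on the product side.

The left side holds two molecules. One is the sulfine, in which C2 carries two methyl groups and a double bond to S6; S6 bears a formal positive charge and is joined to O5, which bears a formal negative charge. The other is trimethylsilylacetylene, in which C1 carries the trimethylsilyl group and C3 carries a hydrogen. O5 bonds to the alkyne carbon that bears silicon, and C2 bonds to the alkyne carbon that bears hydrogen. The right side holds one neutral molecule, `C[C:2]1(C)[CH:3]=[C:1]([Si](C)(C)C)[O:5][S:6]1`, with a five-membered ring running C1, C3, C2, S6, O5. In this ring C1 joins the trimethylsilyl group to O5, and C2 is the ring carbon with the two methyl groups.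

A reaction energy is the difference between the separate, relaxed molecules of the two sides; both levels are run on one set of geometries, from B3LYP-D3(BJ)/def2-SVP; all energies are electronic energies in the gas phase.

For this step the calculation gives a reaction energy of -46.0 kcal/mol at B3LYP/def2-SVP and of -53.7 kcal/mol at B3LYP-D3(BJ)/def2-SVP: the reaction energy shifts by -7.7 kcal/mol.

In this class, with 679 steps counted, the median shift is -8.7 kcal/mol and eight of ten fall between -10.6 kcal/mol and -6.5 kcal/mol; this step is among those counted and lies inside that span.

Given a further step of the class, take 8.7 kcal/mol off the value at B3LYP/def2-SVP, and the result estimates that step's reaction energy at B3LYP-D3(BJ)/def2-SVP, allowing 2.2 kcal/mol (how far that span reaches from its median); that margin is on the change of level alone.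

Worked on this step, -46.0 kcal/mol less 8.7 kcal/mol makes -54.7 kcal/mol, against -53.7 kcal/mol at B3LYP-D3(BJ)/def2-SVP; the two values lie 1.0 kcal/mol apart, inside the margin. The def2-SVP basis is too small for the bonds of oxidised sulfur. B3LYP-D3(BJ)/def2-SVP puts this step's reaction energy too low: on the same geometries ωB97M-V/def2-TZVP gives -41.0 kcal/mol.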